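The question: which bonds have to be made and broken in `COC(=O)[C:1]#[N+:7][S-:6].C[C:4](C)=[CH:9]C=O>>COC(=O)[C:1]1=[N:7][S:6][C:4](C)(C)[C@@H:9]1C=O`, and what sits at the reacting atoms on each side?

As drawn, from left to right, this step is a 1,3-dipolar cycloaddition of a nitrile sulfide to an alkene.

C1-C9 and S6-C4 are the two bonds to be made, and no atom leaves either molecule. C1-N7, a triple bond on the left, drops to a double bond, and C9-C4, a double bond on the left, drops to a single bond.

Two molecules stand on the left. One is the nitrile sulfide: C1 carries a methyl ester group and is triply bonded to N7, which bears a formal positive charge, while the terminal S6, bonded to N7, bears a formal negative charge. The other is an unsaturated aldehyde: C4 carries two methyl groups, and C9 carries one hydrogen and the formyl group.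

One molecule stands on the right, a five-membered ring of C1, N7, S6, C4 and C9 with no formal charges. The ring carries the ester group at C1, both methyl groups at C4, and the formyl group and a hydrogen at C9, which is drawn as a stereocentre of one configuration.

A reaction energy is the difference between the separate, relaxed molecules of the two sides; electronic energies in the gas phase are used throughout; the geometries come from B3LYP-D3(BJ)/def2-SVP and stay the same at both levels. From B3LYP-D3(BJ)/def2-SVP to ωB97M-V/def2-TZVP this step's reaction energy goes from -42.5 kcal/mol to -53.3 kcal/mol, a shift of -10.8 kcal/mol. In this class, with 792 steps counted, the median shift is -7.6 kcal/mol, with eight of ten between -9.4 kcal/mol and -6.3 kcal/mol; this step, one of those counted, lies under that span. As to a further step of the class, the estimate of the reaction energy at ωB97M-V/def2-TZVP is the value at B3LYP-D3(BJ)/def2-SVP less 7.6 kcal/mol; the margin is 1.8 kcal/mol (how far the span above reaches from its median); that margin is on the change of level alone. Applied to this step, the rule turns -42.5 kcal/mol into -50.1 kcal/mol (less 7.6 kcal/mol); the value computed at ωB97M-V/def2-TZVP is -53.3 kcal/mol; the difference, 3.2 kcal/mol, is outside the margin.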